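`COC[C@@]1(C)C[C@:6]2(C)[N:1]=[CH:8][C@H:9]1[N:4]=[N:5]2`

Two bonds have to break. C6-N5 breaks. N4-C9 breaks. No new bond between separate atoms forms. Four other bonds change their order. C6-N1 rises to a double bond. C9-C8 rises to a double bond. C8-N1 drops to a single bond. N5-N4 rises to a triple bond.

Now I check that list against the reactant, `COC[C@@]1(C)C[C@:6]2(C)[N:1]=[CH:8][C@H:9]1[N:4]=[N:5]2`. The skeleton is a six-membered ring with a two-atom nitrogen bridge across it. N4 and N5 are that bridge, and they share a double bond. N4 hangs on C9. N5 hangs on C6. C6 carries a methyl group. C8 and N1 share a double bond, and C8 carries one hydrogen. The ring carbon next to C9 holds a methyl group and a methoxymethyl group. A methylene links that carbon to C6.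

So the bridge can leave as a unit. I write the products down. `N#N` departs. `COC[C@]1(C)C=CN=C(C)C1` remains, and it is a six-membered ring again. The methoxymethyl group takes no part in the list of changing bonds.

That settles the bookkeeping. Three things are open. Where on the path does the transition state lie? How high is the barrier? And do the two breaking bonds change together or one after the other?

I fix my terms now: energies are given in electronic energy at B3LYP-D3(BJ)/def2-SVP in the gas phase, unless something else is named, and a barrier is counted from the minimum at the reactant end of the path. Charges are IAO charges and bond orders are Wiberg bond orders in the IAO basis.

Now I walk the path. I keep my eye on the two links that hold the bridge, at C6 and at C9. My starting point is on the climb. At 25% of the stretch of the path in which the bonds change the electronic energy at B3LYP-D3(BJ)/def2-SVP in the gas phase is 7.7 kcal/mol above the minimum at the reactant end of the path, with C6-N5 at 1.80 Å (bond order 0.58), N4-C9 at 1.83 Å (0.59).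

Next question: where is the saddle point itself? The transition state lies at 27% of the stretch of the path in which the bonds change. I place the step on that scale too: judged by how far the bond changes have come, the transition state is early.

Now the height. The climb comes out as a barrier in electronic energy above the minimum at the reactant end of the path at B3LYP-D3(BJ)/def2-SVP in the gas phase that comes to 7.7 kcal/mol. For the same step, the calculation also gives a barrier in electronic energy above the minimum at the reactant end of the path at ωB97M-V/def2-TZVP//B3LYP-D3(BJ)/def2-SVP in the gas phase that comes to 11.3 kcal/mol.

I move on to the product side of the saddle point. The same two links are still what I watch, and the energy beside them. At 75% of the stretch of the path in which the bonds change the electronic energy at B3LYP-D3(BJ)/def2-SVP in the gas phase is 12.2 kcal/mol below the minimum at the reactant end of the path, with C6-N5 at 2.30 Å (bond order 0.10), N4-C9 at 2.33 Å (0.11).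

One question remains, the one about order. I take each breaking bond in turn and ask where the middle of its change lies. C6-N5 is half changed at 33% of the stretch of the path in which the bonds change. N4-C9 is half changed at 33% of that stretch. I also want the overall form of the profile, so I ask how many stages it has. The path has a single stage. Now I can settle the order of the two breaking bonds: along the path N4-C9 and C6-N5 change together.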